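The forecaster saw the drawn structures, the list of bonds that change, the level and the medium; it saw no computed energy, length or bond order. The reactant `O=C1CC=CCO1` is a six-membered ring in which an ester group and an alkene are separated by two methylene groups. With labels it reads `O=[C:4]1[CH2:8][CH:3]=[CH:9][CH2:7][O:2]1`. C4 is the carbonyl carbon, O2 the ring oxygen, C8 the methylene carbon next to the carbonyl group and C7 the methylene carbon on the ring oxygen. The products are `O=[C:4]=[O:2]` and `[CH2:8]=[CH:3][CH:9]=[CH2:7]`. As drawn, C8-C4 breaks and C7-O2 breaks. C8-C3 rises to a double bond, C9-C7 rises to a double bond, and O2-C4 rises to a double bond. C3-C9 drops to a single bond.

The forecaster pictured a fragmentation through one cyclic transition state in which six electrons move around the ring. It reasoned that the two breaking bonds should differ. The forecaster thought that the polar bond from C7 to the ester oxygen would be helped along by the oxygen lone pairs and by the emerging carbonyl-like fragment, so that it should be the more stretched of the two. The bond from C8 to the carbonyl carbon was expected to trail somewhat and to be the less stretched. The forecaster judged that both distances would lie about midway between a bonded contact and separated fragments, and from this it concluded that the transition state would be central. For the barrier, the forecaster argued that a very stable small molecule and a conjugated diene should pull the reaction forward, while it thought that the loss of two sigma bonds and the straightening of the three-atom fragment would keep the climb costly.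

The geometry comes before the energies. The ring starts with C8-C4 at 1.52 Å at the reactant end of the path and C7-O2 at 1.43 Å. At the optimised saddle point the carbon-carbon bond appears as C8-C4 at 1.79 Å at the transition state. On this distance, the forecast of 2.15 Å for C8-C4 was 0.36 Å too long. The carbon-oxygen bond of the ring is found as C7-O2 at 2.16 Å. The forecast of 2.25 Å for C7-O2 was 0.09 Å too long, which counts as a hit.

How far each bond has changed is a question for bond orders; the bond orders are of Wiberg's kind, in the IAO basis and the charges are IAO charges, at B3LYP-D3(BJ)/def2-SVP. The saddle point has a C8-C4 bond order of 0.60 at the transition state and a C7-O2 bond order of 0.30. Counted as progress, C8-C4 has covered 38% of the way to its product bond order, and C7-O2 has covered 69% of the way to its product bond order. The bonds of the emerging diene show a C8-C3 bond order of 1.32, a C9-C7 bond order of 1.50 and a C3-C9 bond order of 1.42, and the emerging carbonyl bond shows an O2-C4 bond order of 1.52. For the ring oxygen the charges are O2 with a charge of -0.33 e at the reactant end of the path and O2 with a charge of -0.42 e at the transition state. The calculation also assigns a synchronicity of 0.72 at the transition state, and along the path the bonds change in one stage. For the pair of sigma bonds, the two breaking bonds have made 53% of their change in bond order on average at the transition state. As to the place of the saddle point on the path, the blind forecast that the transition state would be central holds: this is a central transition state.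

The energies remain. Their convention is this: the level is ωB97M-V/def2-TZVP//B3LYP-D3(BJ)/def2-SVP in the gas phase and the energies are given in electronic energy with zero-point energy, unless something else is named; a barrier is counted from the reactant at its lowest located minimum. The fragmentation has a reaction energy of -2.9 kcal/mol in electronic energy with zero-point energy between the separate, relaxed molecules of the two sides at ωB97M-V/def2-TZVP//B3LYP-D3(BJ)/def2-SVP in the gas phase. For the medium, going from the gas phase to a conductor-like polarizable continuum model of toluene at B3LYP-D3(BJ)/def2-SVP, in electronic energy, lowers the barrier, counted from the reactant at its lowest located minimum, by 1.1 kcal/mol, and going from the gas phase to a conductor-like polarizable continuum model of acetonitrile at B3LYP-D3(BJ)/def2-SVP, in electronic energy, lowers the barrier, counted from the reactant at its lowest located minimum, by 2.2 kcal/mol. The geometry level itself yields a barrier of 37.9 kcal/mol in electronic energy with zero-point energy above the reactant at its lowest located minimum at B3LYP-D3(BJ)/def2-SVP in the gas phase. A second functional on the same geometries gives a barrier of 45.9 kcal/mol in electronic energy with zero-point energy above the reactant at its lowest located minimum at M06-2X/6-31G(d)//B3LYP-D3(BJ)/def2-SVP in the gas phase. The climb out of the lactone minimum comes out as a barrier of 43.0 kcal/mol in electronic energy with zero-point energy above the reactant at its lowest located minimum at ωB97M-V/def2-TZVP//B3LYP-D3(BJ)/def2-SVP in the gas phase. For the height of the saddle point, the blind forecast of 42.0 kcal/mol for the barrier in electronic energy with zero-point energy above the reactant at its lowest located minimum at ωB97M-V/def2-TZVP//B3LYP-D3(BJ)/def2-SVP in the gas phase was 1.0 kcal/mol too low, which counts as a hit.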